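Let us put the reactant on the board, `C[C-:4]1[NH+:9]=[N:7][C@@:5](C)(N)[CH2:1]1`, and read what sits where. It is a ring of five atoms: C4, N9, N7, C5 and C1. C4 carries a methyl group and a formal negative charge. Its neighbour N9 carries a hydrogen and a formal positive charge, and it is drawn with a double bond to N7. C5 holds a methyl group and an amino group, and C1 is a plain methylene group that links C5 back to C4.

Now the product, `C[C:4]([NH:9]/[N:7]=[C:5](/C)N)=[CH2:1]`. The ring is gone and we have an open chain. C5-C1 breaks, and that is the only bond that disappears from the drawing. C4-C1 rises to a double bond, so C1 ends as a terminal methylene end. C5-N7 rises to a double bond as well, with the methyl and amino groups still on C5. N9-N7 drops to a single bond, and N9 keeps its hydrogen. All five reacting atoms are the ring atoms themselves, so the transition state has them in a ring of five.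

What do we want to know? How long is C5-C1 at different places on the way? Where on that way does the transition state lie? How high is the climb?

Two conventions for the board. On the electronic side, charges are IAO charges and bond orders are Wiberg bond orders in the IAO basis. For the energies, what follows is electronic energy at B3LYP-D3(BJ)/def2-SVP in the gas phase wherever nothing else is named, with each barrier counted from the minimum at the reactant end of the path.

We start near the reactant end and look at the bond between the methylene carbon and the carbon that bears the amino group. The calculation places us here: 24% into the stretch of the path in which the bonds change, the electronic energy at B3LYP-D3(BJ)/def2-SVP in the gas phase stands at 20.9 kcal/mol above the minimum at the reactant end of the path; C5-C1 is 1.90 Å long (bond order 0.79).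

The next thing to ask is where this bond reaches the midpoint of its change. According to the calculation, C5-C1 is half changed at 57% of the stretch of the path in which the bonds change.

Then the top. Where is it? The calculation finds that the transition state comes at 62% of that stretch, and judged by how far the bond changes have come, the transition state is central. As for the form of the profile, the path has a single stage.

How high is that top? For the ring opening the calculation gives a barrier of 34.3 kcal/mol in electronic energy above the minimum at the reactant end of the path at B3LYP-D3(BJ)/def2-SVP in the gas phase. On the same geometries, the second method gives a barrier of 35.6 kcal/mol in electronic energy above the minimum at the reactant end of the path at ωB97M-V/def2-TZVP//B3LYP-D3(BJ)/def2-SVP in the gas phase.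

Now we walk over to the product side and look once again at the two carbons that were ring neighbours, close to the end of the stretch. There the calculation shows that 96% into the stretch of the path in which the bonds change, the electronic energy at B3LYP-D3(BJ)/def2-SVP in the gas phase stands at 21.3 kcal/mol above the minimum at the reactant end of the path; C5-C1 is 2.39 Å long (bond order 0.06).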